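Two bonds have to break in `COc1ccc([C:4]2=[C:5](Cl)[CH2:1][O:3][C:7](=O)[CH2:2]2)cc1>>COc1ccc([C:4]([C:5](Cl)=[CH2:1])=[CH2:2])cc1.O=[C:7]=[O:3]`: C2-C7 and C1-O3. Nothing new joins atoms that were apart. C2-C4 rises to a double bond. C5-C1 rises to a double bond. O3-C7 rises to a double bond. C4-C5 drops to a single bond. That is my bookkeeping for the bonds, and I move on.

Now the ring. As drawn, it has six atoms and runs C4, C5, C1, O3, C7, C2 and back to C4. Chlorine sits on C5, the methoxyphenyl group on C4, a carbonyl oxygen on C7. C7 and O3 leave as one molecule, carbon dioxide. The remainder is a chain of four carbons: C2, C4, C5, C1.

The step drawn here, read from left to right, is a retro-hetero-Diels-Alder loss of carbon dioxide from a 3,6-dihydro-2-pyranone to a diene.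

The structures are settled, so I turn to the energies. How high is the saddle point between the two sides? How large is the reaction energy? How far does each number differ from one level to the next? I leave all three open for now.

I start with the geometries. The saddle point and the minima on both sides were optimised at B3LYP-D3(BJ)/def2-SVP. Every other level here is a single point on those geometries.

One convention comes ahead of any energy: the level is B3LYP-D3(BJ)/def2-SVP in the gas phase and the energies are given in electronic energy, unless something else is named; a barrier is counted from the reactant at its lowest located minimum.

What does the saddle point cost here? The calculation finds a 37.5 kcal/mol barrier in electronic energy above the reactant at its lowest located minimum at B3LYP-D3(BJ)/def2-SVP in the gas phase. What about the products? For them I write down a reaction energy of 3.6 kcal/mol in electronic energy between the separate, relaxed molecules of the two sides at B3LYP-D3(BJ)/def2-SVP in the gas phase. That pair is my reference.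

I take the other levels one at a time: one functional after another, and within one functional, one basis set after the other.

The next level carries a 37.8 kcal/mol barrier in electronic energy above the reactant at its lowest located minimum at B3LYP/6-31G(d)//B3LYP-D3(BJ)/def2-SVP in the gas phase. For the products it has a reaction energy of -0.1 kcal/mol in electronic energy between the separate, relaxed molecules of the two sides at B3LYP/6-31G(d)//B3LYP-D3(BJ)/def2-SVP in the gas phase. Set against B3LYP-D3(BJ)/def2-SVP, B3LYP/6-31G(d)//B3LYP-D3(BJ)/def2-SVP moves the barrier, counted from the reactant at its lowest located minimum, by 0.3 kcal/mol, which counts as about the same, both in electronic energy in the gas phase.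

Now I change the functional and keep it for two basis sets. The first of them yields a 44.6 kcal/mol barrier in electronic energy above the reactant at its lowest located minimum at M06-2X/6-311+G(d,p)//B3LYP-D3(BJ)/def2-SVP in the gas phase. The products come out with a reaction energy of 1.8 kcal/mol in electronic energy between the separate, relaxed molecules of the two sides at M06-2X/6-311+G(d,p)//B3LYP-D3(BJ)/def2-SVP in the gas phase. Set against B3LYP-D3(BJ)/def2-SVP, M06-2X/6-311+G(d,p)//B3LYP-D3(BJ)/def2-SVP raises the barrier, counted from the reactant at its lowest located minimum, by 7.1 kcal/mol, both in electronic energy in the gas phase.

Then comes the second basis set, on the very same structures. Here I read a 45.8 kcal/mol barrier in electronic energy above the reactant at its lowest located minimum at M06-2X/def2-TZVP//B3LYP-D3(BJ)/def2-SVP in the gas phase. The two sides stand at a reaction energy of 1.9 kcal/mol in electronic energy between the separate, relaxed molecules of the two sides at M06-2X/def2-TZVP//B3LYP-D3(BJ)/def2-SVP in the gas phase. Set against B3LYP-D3(BJ)/def2-SVP, M06-2X/def2-TZVP//B3LYP-D3(BJ)/def2-SVP raises the barrier, counted from the reactant at its lowest located minimum, by 8.2 kcal/mol, both in electronic energy in the gas phase.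

Two functionals remain, and I take them in turn. The next one brings a 43.1 kcal/mol barrier in electronic energy above the reactant at its lowest located minimum at PBE0-D3(BJ)/def2-SVP//B3LYP-D3(BJ)/def2-SVP in the gas phase. Its products carry a reaction energy of 10.5 kcal/mol in electronic energy between the separate, relaxed molecules of the two sides at PBE0-D3(BJ)/def2-SVP//B3LYP-D3(BJ)/def2-SVP in the gas phase. Set against B3LYP-D3(BJ)/def2-SVP, PBE0-D3(BJ)/def2-SVP//B3LYP-D3(BJ)/def2-SVP raises the barrier, counted from the reactant at its lowest located minimum, by 5.6 kcal/mol, both in electronic energy in the gas phase.

One level is left. It brings a 46.1 kcal/mol barrier in electronic energy above the reactant at its lowest located minimum at ωB97X-D/def2-SVP//B3LYP-D3(BJ)/def2-SVP in the gas phase. Its products carry a reaction energy of 6.6 kcal/mol in electronic energy between the separate, relaxed molecules of the two sides at ωB97X-D/def2-SVP//B3LYP-D3(BJ)/def2-SVP in the gas phase. Set against B3LYP-D3(BJ)/def2-SVP, ωB97X-D/def2-SVP//B3LYP-D3(BJ)/def2-SVP raises the barrier, counted from the reactant at its lowest located minimum, by 8.5 kcal/mol, both in electronic energy in the gas phase.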